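`O=S(=O)(c1ccccc1)[N:2]=[N+:6]=[N-:3].C[C:7]([N+](=O)[O-])=[CH2:1]>>C[C@:7]1([N+](=O)[O-])[N:3]=[N:6][N:2](S(=O)(=O)c2ccccc2)[CH2:1]1`

`C[Si](C)(C)[N:2]=[N+:6]=[N-:3].C[C:7]([N+](=O)[O-])=[CH2:1]>>C[Si](C)(C)[N:2]1[N:6]=[N:3][C@:7](C)([N+](=O)[O-])[CH2:1]1`

Read from left to right, both reactions drawn here are of one class: each is a 1,3-dipolar cycloaddition of an azide to an alkene.

The phenylsulfonyl member and the trimethylsilyl member differ in one group, the one on N2. In the phenylsulfonyl member a sulfur atom is bonded to N2, and that sulfur carries two oxygens and a phenyl ring. In the trimethylsilyl member a silicon atom is bonded to N2, and that silicon carries three methyl groups. Each azide is a chain of three nitrogens: N2 is the substituted end, N6 the centre with a formal positive charge, and N3 the terminal atom with a formal negative charge. The partner in both members is one alkene, whose double bond joins C1, a methylene end, to C7, which carries a methyl group and a nitro group.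

Two bonds form: N2-C1 and N3-C7. N2-N6 drops to a single bond, and C1-C7 drops to a single bond. No bond breaks as drawn. The varied group sits directly on N2, an atom of the new N2-C1 bond. Each product is a five-membered ring of N2, N6, N3, C7 and C1, with a double bond between N3 and N6. In that ring N2 retains its group and is bonded to C1 and N6, while C7 is bonded to N3 and C1 and carries the methyl and nitro groups.

The barriers are given in electronic energy, in the gas phase; one set of geometries, from B3LYP-D3(BJ)/def2-SVP, serves both levels; a barrier means, for both members, the height above the separated molecules; no lower barrier is named where the two lie within 1.0 kcal/mol.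

The phenylsulfonyl member's barrier stands at 10.7 kcal/mol and the trimethylsilyl member's at 12.6 kcal/mol at B3LYP-D3(BJ)/def2-SVP; the phenylsulfonyl member's is the lower by 1.9 kcal/mol.

At ωB97M-V/def2-TZVP, the phenylsulfonyl member has a barrier of 17.2 kcal/mol and the trimethylsilyl member one of 18.0 kcal/mol, a gap of 0.8 kcal/mol: too close to call.

With the change of level the phenylsulfonyl member's barrier moves by +6.5 kcal/mol and the trimethylsilyl member's by +5.4 kcal/mol; with its sign, as the trimethylsilyl member's barrier less the phenylsulfonyl member's, the gap reads +1.9 kcal/mol and then +0.8 kcal/mol: a move of 1.1 kcal/mol.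

Over 648 counted pairs, made of 640 reactions of this class, a single barrier moves by a median of 6.3 kcal/mol, the gap of a pair by a median of 0.4 kcal/mol, signs left aside; eight of ten gaps stay within 0.8 kcal/mol; 382 of the pairs have a gap that is called at B3LYP-D3(BJ)/def2-SVP: at ωB97M-V/def2-TZVP the order is kept in 328 of these, turned round in none and too close to call in 54; this pair is among those counted.

When a further pair of the class is taken up, carry the gap over from B3LYP-D3(BJ)/def2-SVP to ωB97M-V/def2-TZVP unchanged and allow 0.8 kcal/mol, which covers eight cases of ten; the barriers themselves move at least twice as far: 6.3 kcal/mol in the median against 0.4 kcal/mol; these numbers leave aside how near either level comes to the truth.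

This pair's gap moves by 1.1 kcal/mol, beyond the allowance of 0.8 kcal/mol; the order of the two is called at B3LYP-D3(BJ)/def2-SVP and too close to call at ωB97M-V/def2-TZVP.

How often such an estimate holds was counted on some computed cases of the class; for further cases it may hold less often.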